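Two bonds form in `CSc1ccc([N:8]=[N+:9]=[N-:4])cc1.O=[N+]([O-])[CH:5]=[CH2:1]>>CSc1ccc([N:8]2[N:9]=[N:4][C@H:5]([N+](=O)[O-])[CH2:1]2)cc1`: N8-C1 and N4-C5. No bond has to break outright, and C1-C5 and N8-N9 each drop to a single bond. N8 carries the aryl ring and joins C1, the methylene end of the alkene. N4, the terminal nitrogen, joins C5, the carbon with the nitro group. The product holds a five-membered ring. The methylthio group stays at the para position of the aryl ring and takes no part in the drawn changes. The step drawn here, read from left to right, is a 1,3-dipolar cycloaddition of an azide to an alkene.

As a chemist deciding whether to try this, I want one number for the barrier. How high is the climb to the saddle point? Counted from where? Does the figure hold when the method changes, or when a solvent surrounds the molecules?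

One convention comes first: barriers are counted from the separated molecules; unless something else is named they are given in electronic energy, in the gas phase, at ωB97M-V/def2-TZVP//B3LYP-D3(BJ)/def2-SVP. On that footing the step has a barrier in electronic energy above the separated molecules at ωB97M-V/def2-TZVP//B3LYP-D3(BJ)/def2-SVP in the gas phase that comes to 14.4 kcal/mol. The two molecules need not start apart, though. They can sit together as a complex, a minimum of its own at the reactant end of the path. That starting point gives the step a barrier in electronic energy above the complex of the two partners at ωB97M-V/def2-TZVP//B3LYP-D3(BJ)/def2-SVP in the gas phase that comes to 19.4 kcal/mol. Anyone planning around these figures needs to know how far apart the two zeros lie. Counted from the complex of the two partners the barrier in electronic energy at B3LYP-D3(BJ)/def2-SVP in the gas phase is 6.8 kcal/mol higher than counted from the separated molecules. Keep basis-set superposition in mind: with a double-zeta basis, partners that sit close use each other's basis functions, so the complex and the saddle point both come out a few kcal/mol too low relative to the separated molecules.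

Now keep the structures as they are and swap only the method. With the saddle point and the minima on both sides kept as optimised at B3LYP-D3(BJ)/def2-SVP, the barrier in electronic energy above the separated molecules in the gas phase comes to 9.6 kcal/mol at B3LYP-D3(BJ)/def2-SVP, 12.0 kcal/mol at PBE0-D3(BJ)/def2-TZVP, 13.3 kcal/mol at ωB97X-D/def2-SVP, 17.1 kcal/mol at ωB97X-D/def2-TZVP and 14.4 kcal/mol at ωB97M-V/def2-TZVP. Each method can be set against the one that made the geometries. In that comparison, going from B3LYP-D3(BJ)/def2-SVP to PBE0-D3(BJ)/def2-TZVP//B3LYP-D3(BJ)/def2-SVP, in electronic energy in the gas phase, raises the barrier, counted from the separated molecules, by 2.4 kcal/mol. Next, going from B3LYP-D3(BJ)/def2-SVP to ωB97X-D/def2-SVP//B3LYP-D3(BJ)/def2-SVP, in electronic energy in the gas phase, raises the barrier, counted from the separated molecules, by 3.7 kcal/mol. Third, going from B3LYP-D3(BJ)/def2-SVP to ωB97X-D/def2-TZVP//B3LYP-D3(BJ)/def2-SVP, in electronic energy in the gas phase, raises the barrier, counted from the separated molecules, by 7.5 kcal/mol.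

Then the surroundings: what does a continuum around the molecules do to the number? For one solvent, going from the gas phase to a conductor-like polarizable continuum model of acetonitrile at B3LYP-D3(BJ)/def2-SVP, in electronic energy, raises the barrier, counted from the separated molecules, by 1.4 kcal/mol, and going from the gas phase to the SMD (solvation model based on density) continuum model of acetonitrile at B3LYP-D3(BJ)/def2-SVP, in electronic energy, moves the barrier, counted from the separated molecules, by 0.1 kcal/mol, which counts as about the same. For the other solvent, going from the gas phase to a conductor-like polarizable continuum model of toluene at B3LYP-D3(BJ)/def2-SVP, in electronic energy, moves the barrier, counted from the separated molecules, by 0.8 kcal/mol, which counts as about the same, and going from the gas phase to the SMD (solvation model based on density) continuum model of toluene at B3LYP-D3(BJ)/def2-SVP, in electronic energy, moves the barrier, counted from the separated molecules, by 0.2 kcal/mol, which counts as about the same.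

Where does the step lead? The path ends with a reaction energy in electronic energy between the minima at the two ends of the path at B3LYP-D3(BJ)/def2-SVP in the gas phase that comes to -19.9 kcal/mol. The same path shows a reaction energy in electronic energy between the minima at the two ends of the path at ωB97M-V/def2-TZVP//B3LYP-D3(BJ)/def2-SVP in the gas phase that comes to -24.2 kcal/mol.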